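In `COc1ccc([C:7]#[N+:6][CH2-:5])cc1` the reacting carbon C7 carries a phenyl ring with a methoxy group at its para position. C7 is tied to N6 by a triple bond as drawn, N6 bears a formal positive charge, and beyond it sits the methylene end C5 with a formal negative charge. The other molecule, `CC[C:3]#[CH:2]`, is an alkyne: C3 bears an ethyl group, C2 bears a hydrogen alone.

The product `CC[C:3]1=[CH:2][C:7](c2ccc(OC)cc2)=[N:6][CH2:5]1` is a ring of five atoms. To make it, C7-C2 forms and C5-C3 forms. The aryl-bearing carbon thus meets the unsubstituted alkyne carbon, and the methylene end meets the ethyl-bearing one. In the drawing the alkyne triple bond C2-C3 drops to a double bond, and so does the triple bond C7-N6. The ethyl group and the methoxyphenyl group stay where they were, on C3 and on C7.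

Several things are open. How many stages does the path have? Where on it does the transition state lie, and how high is it? How do the two new bonds stand relative to each other at that point?

Two conventions come in here. For everything said on how far a bond has come, bond orders are Wiberg bond orders in the IAO basis. For the energies, barriers are counted from the complex of the two partners; unless something else is named they are given in electronic energy, in the gas phase, at B3LYP-D3(BJ)/def2-SVP.

The count of stages is settled at once: the path runs in one stage. There is no intermediate to look for between the complex and the ring, and what remains is to walk along this single path and watch the two carbon-carbon contacts.

The place to stop is the top of the energy profile, where the two distances and their bond orders can be set side by side. In the calculation, at 28% of the stretch of the path in which the bonds change the electronic energy at B3LYP-D3(BJ)/def2-SVP in the gas phase is 11.2 kcal/mol above the complex of the two partners, with C7-C2 at 2.45 Å (bond order 0.21), C5-C3 at 2.50 Å (0.20). This is the saddle point itself: the transition state lies at 28% of the stretch of the path in which the bonds change. As for its character, judged by how far the bond changes have come, the transition state is early.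

Which of the two new bonds has come further there? By the computed bond orders, at the transition state, C5-C3 and C7-C2 are about equally far along.

How does each bond go on from there? One marker is the place where a bond has made half of its change. For the bond at the aryl-bearing carbon, C7-C2 reaches half of its change at 53% of the stretch of the path in which the bonds change. For the bond at the methylene end, C5-C3 reaches half of its change at 49% of that stretch.

What does the product end look like? There the thing to inspect is whether both contacts have the lengths and orders of single bonds in the closed ring, and where the energy then stands. Close to the end of the path, at 98% of the stretch of the path in which the bonds change the electronic energy at B3LYP-D3(BJ)/def2-SVP in the gas phase is 57.9 kcal/mol below the complex of the two partners, with C7-C2 at 1.70 Å (bond order 0.98), C5-C3 at 1.54 Å (0.99).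

How high, then, is the step? The path's own top corresponds to a barrier of 11.2 kcal/mol in electronic energy above the complex of the two partners at B3LYP-D3(BJ)/def2-SVP in the gas phase. A single-point energy on the same geometries yields a barrier of 13.0 kcal/mol in electronic energy above the complex of the two partners at ωB97M-V/def2-TZVP//B3LYP-D3(BJ)/def2-SVP in the gas phase.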